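What sits on the reacting atoms of `COC(=O)c1ccc(/[CH:6]=[CH:9]\[CH2:3][O:4][CH:7]=[CH2:8])cc1>>COC(=O)c1ccc([C@H:6]([CH2:8][CH:7]=[O:4])[CH:9]=[CH2:3])cc1`? C6 carries a benzene ring with an ester group in the para position, and C6 is double-bonded to C9 in a cis alkene. C9 is bonded to the methylene carbon C3, and C3 is bonded to O4. O4 is bonded to C7, which is double-bonded to the methylene end C8.

The step drawn here, read from left to right, is a Claisen-type [3,3]-sigmatropic rearrangement of an allyl vinyl or allyl aryl ether, sulfide or amine.

What must change? C8-C6 forms and O4-C3 breaks. In the same step, C7-O4 and C3-C9 each rise to a double bond, while C8-C7 and C9-C6 each drop to a single bond. At the transition state these six atoms form a ring with a boat shape.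

What might that cost? The forecaster reasoned that a boat would suffer eclipsing and poorer orbital overlap. It expected the barrier to stand above that of a chair path. The cis alkene should soften that penalty somewhat, and the aryl ring should give the forming C8-C6 bond some help. As for the driving force, the forecaster argued that a carbonyl pi bond would replace a carbon-carbon pi bond. It expected a clearly exothermic step, reduced by the lost conjugation between the aryl ring and the C6-C9 double bond.

How high is the climb, and how is it counted? Energies are given in electronic energy at ωB97M-V/def2-TZVP//B3LYP-D3(BJ)/def2-SVP in the gas phase, unless something else is named, and a barrier is counted from the reactant at its lowest located minimum. The calculation finds a barrier of 40.7 kcal/mol in electronic energy above the reactant at its lowest located minimum at ωB97M-V/def2-TZVP//B3LYP-D3(BJ)/def2-SVP in the gas phase. The blind forecast of 33.0 kcal/mol for the barrier in electronic energy above the reactant at its lowest located minimum at ωB97M-V/def2-TZVP//B3LYP-D3(BJ)/def2-SVP in the gas phase came out 7.7 kcal/mol too low.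

Is that figure tied to one method? Keeping the structures of the saddle point and of the minima on both sides as B3LYP-D3(BJ)/def2-SVP gave them, the barrier in electronic energy above the reactant at its lowest located minimum in the gas phase is 33.8 kcal/mol at B3LYP-D3(BJ)/def2-SVP, 32.4 kcal/mol at B3LYP-D3(BJ)/6-31G(d), 41.1 kcal/mol at M06-2X/6-311+G(d,p), 39.3 kcal/mol at ωB97X-D/6-311+G(d,p) and 40.7 kcal/mol at ωB97M-V/def2-TZVP.

Measured from the level that supplied the geometries, how far does each alternative move the barrier? In electronic energy in the gas phase, the change from B3LYP-D3(BJ)/def2-SVP to B3LYP-D3(BJ)/6-31G(d)//B3LYP-D3(BJ)/def2-SVP lowers the barrier, counted from the reactant at its lowest located minimum, by 1.4 kcal/mol. For the second alternative, in electronic energy in the gas phase, the change from B3LYP-D3(BJ)/def2-SVP to M06-2X/6-311+G(d,p)//B3LYP-D3(BJ)/def2-SVP raises the barrier, counted from the reactant at its lowest located minimum, by 7.3 kcal/mol. For the third, in electronic energy in the gas phase, the change from B3LYP-D3(BJ)/def2-SVP to ωB97X-D/6-311+G(d,p)//B3LYP-D3(BJ)/def2-SVP raises the barrier, counted from the reactant at its lowest located minimum, by 5.5 kcal/mol.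

Where does the step lead? The path ends with a reaction energy of -15.2 kcal/mol in electronic energy between the minima at the two ends of the path at ωB97M-V/def2-TZVP//B3LYP-D3(BJ)/def2-SVP in the gas phase. The geometry level returns a reaction energy of -12.9 kcal/mol in electronic energy between the minima at the two ends of the path at B3LYP-D3(BJ)/def2-SVP in the gas phase. The step also yields a reaction energy of -15.7 kcal/mol in electronic energy between the separate, relaxed molecules of the two sides at ωB97M-V/def2-TZVP//B3LYP-D3(BJ)/def2-SVP in the gas phase. The blind forecast of -15.0 kcal/mol for the reaction energy in electronic energy between the separate, relaxed molecules of the two sides at ωB97M-V/def2-TZVP//B3LYP-D3(BJ)/def2-SVP in the gas phase came out 0.7 kcal/mol too high, which counts as a hit.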